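In the step below, how much of the bond between carbon and the nitro group is left at the transition state? The reaction is `CCOC(=O)[C@:4]1([N+:9](=[O:6])[O-:8])CCCC[CH2:3]1>>CCOC(=O)[C:4]1=[CH:3]CCCC1.[N:9](=[O:6])[OH:8]`. As drawn, from left to right, this step is a five-centre loss of nitrous acid from a nitroalkane.

The reactant holds a six-membered carbon ring. One ring atom, C4, carries both the ester group and the nitro group; its ring neighbour C3 carries H3, and O8 is one oxygen of the nitro group. As drawn, H3-O8 forms, H3-C3 and C4-N9 break, and C3-C4 rises to a double bond. The drawing leaves the timing open: do the two bonds at H3 change in concert, and does the bond to nitrogen go with them?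

The reactant has an H3-C3 distance of 1.10 Å at the reactant end of the path and a C4-N9 distance of 1.55 Å. The calculation then finds lengths of 1.33 Å for H3-O8 and 1.31 Å for H3-C3 and 2.30 Å for C4-N9 at the transition state, with an angle H3-C3-C4-N9 of 2° at the transition state. Charges are IAO charges and bond orders are Wiberg bond orders in the IAO basis, at B3LYP-D3(BJ)/def2-SVP. The bond order of C4-N9 at the transition state, 0.18, is smaller than that of H3-C3, 0.45. The new bond to H3 stands at a bond order of 0.37 for H3-O8 at the transition state, and the ring bond between the two reacting carbons has a bond order of 1.37 for C3-C4.

How far has each bond come? C4-N9 has covered 78% of the way to its product bond order, while H3-C3 has covered 53% of the way to its product bond order and H3-O8 has covered 46% of the way to its product bond order. The three forming and breaking bonds have made 59% of their change in bond order on average, and this is a central transition state. Along the path H3-C3 and H3-O8 change together, and along the path the bonds change in one stage.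

What charge does H3 carry on its way across? It bears 0.15 e on H3 at the reactant end of the path, and then 0.28 e on H3 at the transition state.

How high is the climb? The setting, unless another is named: free energy (low modes after Grimme, 1 atm), ωB97M-V/def2-TZVP//B3LYP-D3(BJ)/def2-SVP, the gas phase, with a barrier measured from the reactant at its lowest located minimum. The calculation gives a barrier that comes to 40.9 kcal/mol above the reactant at its lowest located minimum, in free energy (low modes after Grimme, 1 atm) at ωB97M-V/def2-TZVP//B3LYP-D3(BJ)/def2-SVP in the gas phase. Does a continuum medium move the barrier? The barrier, counted from the reactant at its lowest located minimum, moves by 0.1 kcal/mol on the way from the gas phase into the SMD (solvation model based on density) continuum model of acetonitrile, at B3LYP-D3(BJ)/def2-SVP, in electronic energy: the two values count as about the same.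

Where does the step end? The computed balance is a reaction energy that comes to -0.9 kcal/mol between the separate, relaxed molecules of the two sides, in free energy (low modes after Grimme, 1 atm) at ωB97M-V/def2-TZVP//B3LYP-D3(BJ)/def2-SVP in the gas phase.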